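`COC(=O)O[C:7](=[CH2:2])[CH-:5][N+:3]#[C:9]C`

Take the one bond you have to make, C9-C2, and the three whose drawn order has to change, C5-C7, C9-N3 and C7-C2, and read them against the structures: `COC(=O)O[C:7](=[CH2:2])[CH-:5][N+:3]#[C:9]C>>COC(=O)O[C:7]1=[CH:5][N:3]=[C:9](C)[CH2:2]1`.

The step drawn here, read from left to right, is a 1,5-electrocyclisation of a C-vinyl nitrile ylide.

What do you have on the left? The reactant is `[CH2:2]=[C:7]([CH-:5][N+:3]#[C:9]C)OC(=O)OC`, an open chain that carries two formal charges. C5 bears one hydrogen and the formal minus charge, and N3 bears the formal plus charge. N3 is joined to C5 by a single bond and to C9 by a triple bond, and C9 bears a methyl group. C5, N3 and C9 make up the nitrile ylide unit. C5 is also bonded to C7, the vinyl carbon, which holds a double bond to the methylene end C2 and a single bond to an oxygen. That oxygen belongs to a methyl carbonate group, and none of the bonds of this group changes as drawn.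

Which atoms have to meet? You need C2, the methylene carbon, and C9, the carbon with the methyl group. C9-C2 is the new bond, a carbon-carbon single bond. At C9, the bond C9-N3 drops to a double bond. At the other carbon of the new bond's neighbourhood, C7-C2 drops to a single bond. Between these, C5-C7 rises to a double bond.

And what is new in the product, `COC(=O)O[C:7]1=[CH:5][N:3]=[C:9](C)[CH2:2]1`? It holds a five-membered ring with one nitrogen in it and carries no formal charges. C2 is now a methylene group between C7 and C9, and the methyl group and the carbonate oxygen now stand on ring carbons.

Counted from the reactant at its lowest located minimum; in this class one molecule passes through the saddle point; all at B3LYP-D3(BJ)/def2-SVP, geometries and harmonic frequencies too, as an ideal gas at 298.15 K and 1 atm.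

A Gibbs free energy of activation adds to the electronic barrier the changes in zero-point energy, thermal enthalpy and, times minus the temperature, entropy.

A correction of +0.7 kcal/mol leads from 14.3 kcal/mol in electronic energy to 15.0 kcal/mol in free energy.

One molecule keeps its translation and nearly all its rotation: the entropy term alone comes to +1.6 kcal/mol.

Over 66 counted reactions of the class: a median of +0.7 kcal/mol, -0.2 kcal/mol to +1.0 kcal/mol for four in five; here it lies inside that range.

For a further reaction of the class: its electronic barrier plus 0.7 kcal/mol, margin 0.9 kcal/mol: enough in at least four of five counted reactions.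

Here: 15.0 kcal/mol by the sum, 15.0 kcal/mol by the calculation: 0.0 kcal/mol apart, inside the margin.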